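How high is the barrier for this step? Turn to the drawing for the answer.

`CN1c2ccccc2[C:3](=[O:4])C[C@H]1c1ccccc1.[RuH:6]<-1<-2<-3<-4<-56(<-[NH2:1]CC[N]6S(=O)(C)=O)<-[cH]6[cH]5[cH]1[cH]4[cH]3[cH]62>>CN1c2ccccc2[C@@H:3]([OH:4])C[C@H]1c1ccccc1.[Ru:6]<-1<-2<-3<-4<-56([NH:1]CC[N]6S(C)(=O)=O)<-[cH]6[cH]5[cH]4[cH]1[cH]2[cH]36`

An arrow marks a ligand atom that lends electrons to the metal, and neighbouring carbons with arrows are held side-on as one unit. In the starting complex Ru6 bears benzene and a mesylated ethylenediamine. H6 sits on Ru6, and H1 sits on N1, which is bonded to Ru6. In the other partner, C3 carries O4 as a carbonyl group and belongs to a ring fused to an aromatic ring; that ring also holds a nitrogen with a methyl group and a carbon with a phenyl group. The step is a transfer of two hydrogens, one from ruthenium and one from nitrogen, to a carbonyl group. As the drawing has it, C3-H6 and O4-H1 form, and Ru6-H6 and N1-H1 break. The origin of the energies and geometries is a neural network potential named OrbMol v2. The two drawn molecules make up one complex at the start and at the end.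

The forecaster had the structures, the type of step, the method and a remark on the start, but no number. The forecaster reasoned that the two hydrogens moved in a single concerted, asynchronous step through a ring, with H6 leaving first as a hydride for C3 while H1, already hydrogen-bonded to O4, followed late. It judged that the sulfonyl group withdrew charge from the metal, which weakened H6 somewhat as a hydride donor but made H1 more acidic and N1 a good proton donor. It also reasoned that this group helped the amido product form. It took C3 for a poor acceptor, its carbonyl being conjugated with a fused aromatic ring that carries an ortho amine donor, and it reasoned that reduction gave up this stabilisation, raising both barrier and reaction energy. It expected a modest attraction between that aromatic ring and the benzene ligand to offset part of the penalty at the saddle point. It reasoned that the step ran uphill, as the metal lost its hydride and the conjugated carbonyl disappeared, while the new alcohol hydrogen bond and the donation from nitrogen to metal recovered only part of this. From that uphill course it expected a fairly late saddle point for hydride transfer, with Ru6-H6 stretched only modestly.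

Now for the calculation. OrbMol v2 was fitted to ωB97M-V/def2-TZVPD; a small network taught at this level on similar steps corrected the electronic energies. The electronic energies contain no zero-point energy, while a hydrogen moves in this step. Numbers mean gas-phase electronic energy, counted from the starting minimum. The step takes a climb of 19.9 kcal/mol to the saddle point. Only one starting arrangement and conformer of the partners was followed. On the barrier the forecaster named 11.0 kcal/mol, which is 8.9 kcal/mol too low. The end lies 10.8 kcal/mol above the start, leaving 9.1 kcal/mol for the reverse step. For the end minus the start the guess stood at 6.0 kcal/mol, 4.8 kcal/mol too low.

The geometry comes next. In the arrangement computed, the aromatic ring on C3 faces the ring ligand of Ru6. The hydride still bridges metal and carbon at the saddle point, nearer to carbon, while the proton is on the move. At the top of the barrier C3-H6 stands at 1.25 Å. For C3-H6 at the saddle the forecast came to 1.55 Å, 0.30 Å too long. At the top of the barrier Ru6-H6 reads 1.84 Å. The guess of 1.74 Å for Ru6-H6 in the transition structure proved 0.10 Å too short. O4-H1 is 1.26 Å at the top of the barrier, and at the top of the barrier N1-H1 comes to 1.22 Å. O4-C3 measures 1.32 Å at the top of the barrier, and Ru6-N1 stands at 2.08 Å at the top of the barrier. The angle Ru6-H6-C3 is 150° at the top of the barrier, and the angle N1-H1-O4 is 168° at the top of the barrier. Bond lengths at the start and the end are left out, as too few were checked. A stop on the way, at an ion pair in which only the hydride has moved, is not ruled out by this method, and it would mean a second saddle point.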